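`C=[C:3]1C[N:5](O)[CH2:1][O:2]1`

Look at the four atoms in which every bond of this step changes: C1, O2, C3 and N5. In the reactant `C=[C:3]1C[N:5](O)[CH2:1][O:2]1` they belong to a five-membered ring, completed by a plain methylene carbon between C3 and N5. C3 also carries a methylene group outside the ring, joined by a double bond, and N5 carries a hydroxyl group. C1 is a methylene carbon held between N5 and O2.

What has to happen to reach the products `[O:2]=[CH2:1]` and `C=[C:3]1C[N:5]1O`? Read it off the drawings. C3-O2 breaks and C1-N5 breaks, which cuts C1 and O2 out as a fragment of their own. C1-O2 rises to a double bond. N5-C3 forms, and with the methylene carbon between them this new bond closes a three-membered ring that keeps both the outer double bond and the hydroxyl group.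

So you have two bonds to break and one to form, all within a ring of four reacting atoms. How long is each of them at the saddle point? Have the two breaking bonds come equally far?

The energies are electronic energies at B3LYP-D3/TZVP in the gas phase, each side as the set optimised it, each molecule on its own: the energies and the saddle point come from the RGD1 data set, which assigned the saddle point to this reaction with a trained classifier and reports no path followed from it at a DFT level. Ours are the bond orders (Wiberg, IAO basis) and the IAO charges, at B3LYP-D3(BJ)/def2-SVP on the set's geometries.

Take the distances to begin with. The optimised saddle point has 1.66 Å for N5-C3 and 1.97 Å for C3-O2 and 1.51 Å for C1-N5 at the transition state. Now you ask what those distances mean in terms of bonding. On the two breaking bonds: the bond order of C3-O2 at the transition state, 0.37, is smaller than that of C1-N5, 0.86. Put as shares of the change between the two sides, C3-O2 has made 64% of its change in bond order at the transition state, while C1-N5 has made 15% of its change in bond order. What about the new bond of the small ring? There N5-C3 has made 59% of its change in bond order, and N5-C3 is further along than C1-N5 at the transition state.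

And the bond inside the departing fragment? The computed picture shows a bond order of 1.12 for C1-O2 at the transition state.

How evenly do the changes stand, then? The analysis returns a synchronicity of 0.66 at the transition state, and on average the three forming and breaking bonds stand at 46% of their change in bond order at the transition state. Which side does the saddle point look like? In the calculation the saddle point is central.

Only now do you ask about height. The climb comes out as an 83.1 kcal/mol barrier above the reactant. How do the two sides compare? Between them stands a 48.0 kcal/mol reaction energy. For the way back, where the two products recombine, the calculation gives a reverse barrier above the separate products that comes to 35.0 kcal/mol.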